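`C/[N+:8]([CH2-:1])=[CH:3]\C#N.CC(=O)[C:5](C)=[CH2:2]`

Let us read the drawing on the board. In `[CH2-:1]/[N+:8](C)=[CH:3]/C#N` the nitrogen N8 stands between a bare methylene end, C1, and C3, which carries a cyano group and a hydrogen. The alkene partner has a methylene end, C2, and a substituted end, C5, which bears a methyl group and the carbonyl group we vary. The acetyl member brings `[CH2:2]=[C:5](C)C(C)=O` and the formyl member brings `[CH2:2]=[C:5](C)C=O`. C3-C5 forms, C1-C2 forms, and C5-C2 and N8-C3 each drop to a single bond. The one change is a methyl group against a hydrogen on the carbonyl carbon, and that carbon is joined directly to C5, an atom that gains a bond.

From these structures the forecaster reasoned that the aldehyde carbonyl would pull harder on the C5-C2 double bond than the ketone carbonyl. The forecaster expected the extra methyl of the acetyl group to donate a little into its carbonyl and dull that pull. The forecaster pictured the acetyl methyl pressed against the methyl on C5 in the s-cis arrangement, and it reasoned that the formyl hydrogen would sit there in comfort. The forecaster concluded that both effects would point the same way, with the formyl member having the lower barrier by a definite gap.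

Barriers are counted from the separated molecules; unless something else is named they are given in electronic energy, in the gas phase, at ωB97M-V/def2-TZVP//B3LYP-D3(BJ)/def2-SVP. The blind forecast that the formyl member would have the lower barrier does not hold: the barrier in electronic energy above the separated molecules at ωB97M-V/def2-TZVP//B3LYP-D3(BJ)/def2-SVP in the gas phase for the acetyl member, -3.6 kcal/mol, is lower than that for the formyl member, -2.2 kcal/mol. On the size of the gap, the blind forecast of 2.5 kcal/mol for the gap by which the formyl member would lie below the other, both barriers taken in electronic energy above the separated molecules at ωB97M-V/def2-TZVP//B3LYP-D3(BJ)/def2-SVP in the gas phase, came out 3.9 kcal/mol too large. Side by side, the barrier in electronic energy above the separated molecules at ωB97M-V/def2-TZVP//B3LYP-D3(BJ)/def2-SVP in the gas phase of the acetyl member lies 1.4 kcal/mol below that of the formyl member.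

Now we turn to the two transition states, and a word on terms comes with them: by bond order is meant the Wiberg bond order in the IAO basis, by charge the IAO charge, at B3LYP-D3(BJ)/def2-SVP. We begin at C5, the atom that carries the varied group, and ask about C3-C5. C3-C5 at the transition state of the acetyl member, 2.69 Å, is shorter than that bond at the transition state of the formyl member, 2.73 Å. Then we go to the methylene end of the alkene and ask about C1-C2. C1-C2 at the transition state of the acetyl member, 2.30 Å, is shorter than that bond at the transition state of the formyl member, 2.34 Å. Inside each member we can set the two new bonds beside each other. C3-C5 at the transition state of the acetyl member, 2.69 Å, is longer than C1-C2, 2.30 Å, and C3-C5 at the transition state of the formyl member, 2.73 Å, is longer than C1-C2, 2.34 Å.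

Where on the path do these structures stand? The transition state is early in both members. What do we find on the four carbons at the reacting ends? The two members are about the same in the charge on C3, the charge on C1, the charge on C5 and the charge on C2, all at the transition state.

That leaves the place where the step ends, with the ring closed. The reaction energy in electronic energy between the separate, relaxed molecules of the two sides at ωB97M-V/def2-TZVP//B3LYP-D3(BJ)/def2-SVP in the gas phase for the formyl member, -59.4 kcal/mol, is higher than that for the acetyl member, -61.1 kcal/mol. Finally, the barrier in electronic energy above the separated molecules at B3LYP-D3(BJ)/def2-SVP in the gas phase for the acetyl member, -8.5 kcal/mol, is lower than that for the formyl member, -6.8 kcal/mol.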